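In `[N-:6]=[N+:9]=[O:7].C[C:4]#[C:1]c1ccc(Cl)cc1>>C[c:4]1[n:6][n:9][o:7][c:1]1-c1ccc(Cl)cc1`, what does it take to make O7-C1 and N6-C4, and which bonds are given up?

As drawn, from left to right, this step is a 1,3-dipolar cycloaddition of nitrous oxide to an alkyne.

Two bonds form, O7-C1 and N6-C4, and outright, no bond breaks. On the left stand two molecules. Nitrous oxide is a chain of three atoms with N9 in the middle, drawn with a double bond to each of its neighbours, N6 and O7. N6 carries a negative formal charge and N9 a positive one, and N6 and O7 carry no further atom. In the alkyne, a triple bond joins C1 and C4. C4 bears a methyl group, and C1 bears a benzene ring with a chlorine atom in the para position. On the right stands one molecule, a ring of five atoms in the sequence O7, N9, N6, C4, C1, with no formal charges. O7 is bonded to N9 and C1 in this ring, and N6 to N9 and C4. O7-N9 drops to a single bond. C1-C4, triple on the left, is a double bond of the ring on the right.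

Electronic energies in the gas phase are used throughout; each reaction energy is taken between the separate, relaxed molecules of the two sides; the two levels differ in how the energy is computed, not in the structures: the geometries are those of B3LYP-D3(BJ)/def2-SVP.

This step's reaction energy is -38.2 kcal/mol at B3LYP/def2-SVP and -43.6 kcal/mol at B3LYP-D3(BJ)/def2-SVP: a shift of -5.4 kcal/mol.

Within the class, over 119 counted steps, the median shift is -4.3 kcal/mol and eight of ten fall between -6.0 kcal/mol and -3.9 kcal/mol; among those counted, this step lies inside that span.

For a further step of this class, the estimate of the reaction energy at B3LYP-D3(BJ)/def2-SVP is the value at B3LYP/def2-SVP less 4.3 kcal/mol, with a margin of 1.7 kcal/mol, that span's farthest reach from its median; it is the shift's spread that the margin measures: how near either level comes to the true value is another matter.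

Worked on this step, -38.2 kcal/mol less 4.3 kcal/mol makes -42.5 kcal/mol; the calculation at B3LYP-D3(BJ)/def2-SVP has -43.6 kcal/mol; the two values lie 1.1 kcal/mol apart, inside the margin; the rule aside, 5.4 kcal/mol separates the value at B3LYP/def2-SVP from the value at B3LYP-D3(BJ)/def2-SVP.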